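`O=[C:1]1[CH2:3][CH:6]=[CH:7][CH2:8][O:4]1>>O=[C:1]=[O:4].[CH2:3]=[CH:6][CH:7]=[CH2:8]`

`O=[C:1]1[CH2:3][C:6](c2ccco2)=[CH:7][CH2:8][O:4]1>>O=[C:1]=[O:4].c1coc([C:6](=[CH2:3])[CH:7]=[CH2:8])c1`

The pair shown is made of two reactions of a single class: from left to right as drawn, a retro-hetero-Diels-Alder loss of carbon dioxide from a 3,6-dihydro-2-pyranone to a diene each time.

In the hydrogen member and the 2-furyl member alike, the left-hand side is one six-membered ring of five carbon atoms and O4, with C1 as its carbonyl carbon, and the right-hand side is two separate molecules. One of them is carbon dioxide, built from C1, its carbonyl oxygen and O4; the other is an open chain of C3, C6, C7 and C8, a diene. Two ring bonds are absent from the right-hand side: C3-C1 breaks and C8-O4 breaks. Double bonds stand on the right-hand side where the left-hand side has single ones: C3-C6 rises to a double bond, C7-C8 rises to a double bond, and O4-C1 rises to a double bond. C6-C7 drops to a single bond. The one group that is changed is the substituent on C6: a hydrogen atom in the hydrogen member, a 2-furyl group in the 2-furyl member. On both sides the group sits on C6, an atom whose bonds change and a neighbour of C3 and C7 in the ring and in the chain alike.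

Only the kind of energy changes; level and medium stay B3LYP-D3(BJ)/def2-SVP and the gas phase; reactants and products keep the structures optimised at B3LYP-D3(BJ)/def2-SVP, where their harmonic frequencies are computed as well; right-hand side less left-hand side, taken between the separate, relaxed molecules of the two sides: that is either member's reaction energy; lower means more negative or less positive, and a lower member is named only where the two differ by more than 1.0 kcal/mol; in the free energies the temperature is 298.15 K and each molecule is an ideal gas at 1 atm; both reactions split one molecule into two; the entropy gained with the new free motion enters only the free energy, with a minus sign. The hydrogen member's reaction energy in electronic energy amounts to 1.4 kcal/mol, the 2-furyl member's to 6.1 kcal/mol: a difference of 4.7 kcal/mol, and the hydrogen member lies lower. For the reaction energy in free energy the calculation returns -12.2 kcal/mol for the hydrogen member and -7.1 kcal/mol for the 2-furyl member: a difference of 5.1 kcal/mol, and the hydrogen member lies lower. The difference, the 2-furyl member's reaction energy less the hydrogen member's, is itself a reaction energy: that of a formal exchange, the 2-furyl member's reaction run forwards and the hydrogen member's run backwards. From electronic energy to free energy, -13.6 kcal/mol is the shift of the hydrogen member's reaction energy and -13.2 kcal/mol that of the 2-furyl member's; the difference was +4.7 kcal/mol and becomes +5.1 kcal/mol: a change of 0.4 kcal/mol. In this class, where 300 pairs of 247 reactions are counted, by size, reaction energies shift by 14.4 kcal/mol in the median and differences change by 0.5 kcal/mol; eight in ten differences change by no more than 1.2 kcal/mol; for the 215 pairs that can be ranked in electronic energy, the ranking in free energy is the same in 176, reversed in 1 and too close to call in 38; that count includes this pair. In the case of one more pair from this class, the difference in electronic energy is kept as the estimate in free energy, with 1.2 kcal/mol either way covering eight cases out of ten; the ranking is kept in 176 of 215 ranked pairs; for a single reaction energy the median shift is 14.4 kcal/mol, two times the difference's 0.5 kcal/mol or more; whether the harmonic treatment is right in itself, these counts do not say. In this pair the difference changes by 0.4 kcal/mol, within the rule's 1.2 kcal/mol; in electronic energy as in free energy, the lower reaction energy belongs to the hydrogen member.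

How often such an estimate holds was counted on some computed cases of the class; for further cases it may hold less often.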